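`CC/[CH:9]=[CH:7]/[CH:6]=[CH2:4].C/[CH:2]=[CH:3]/[N+](=O)[O-]`

Two bonds have to be made: C4-C2 forms and C9-C3 forms. No bond is broken outright. In the diene `CC/[CH:9]=[CH:7]/[CH:6]=[CH2:4]`, C4-C6 drops to a single bond and C7-C9 drops to a single bond, while C6-C7 rises to a double bond. In the nitroalkene `C/[CH:2]=[CH:3]/[N+](=O)[O-]`, C2-C3 drops to a single bond.

What comes of this? C4 and C9 are the two ends of the diene, C2 and C3 are the two alkene carbons, so a ring closes. The product is `CC[C@H:9]1[CH:7]=[CH:6][CH2:4][C@@H:2](C)[C@@H:3]1[N+](=O)[O-]`, a cyclohexene that bears the ethyl group on C9, the nitro group on C3 and the methyl group on C2.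

What is the shape of the saddle point? The reacting atoms form a ring of six atoms there, and the approach is exo. The saddle point and the minima on both sides were optimised at B3LYP-D3(BJ)/def2-SVP in the gas phase; every other level is a single point on those geometries.

How high is the barrier at the geometry's own level? A convention comes before any energy: energies are given in electronic energy at B3LYP-D3(BJ)/def2-SVP in the gas phase, unless something else is named, and a barrier is counted from the separated molecules. The optimised structures yield a barrier in electronic energy above the separated molecules at B3LYP-D3(BJ)/def2-SVP in the gas phase that comes to 7.7 kcal/mol. Across the whole step the calculation finds a reaction energy in electronic energy between the separate, relaxed molecules of the two sides at B3LYP-D3(BJ)/def2-SVP in the gas phase that comes to -46.4 kcal/mol.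

What does the same functional with the other basis set say? The single points lead to a barrier in electronic energy above the separated molecules at B3LYP-D3(BJ)/def2-TZVP//B3LYP-D3(BJ)/def2-SVP in the gas phase that comes to 12.2 kcal/mol. As for the shift, in electronic energy in the gas phase, the change from B3LYP-D3(BJ)/def2-SVP to B3LYP-D3(BJ)/def2-TZVP//B3LYP-D3(BJ)/def2-SVP raises the barrier, counted from the separated molecules, by 4.4 kcal/mol. For product against reactants there is a reaction energy in electronic energy between the separate, relaxed molecules of the two sides at B3LYP-D3(BJ)/def2-TZVP//B3LYP-D3(BJ)/def2-SVP in the gas phase that comes to -38.3 kcal/mol.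

And the remaining level? Here the single points return a barrier in electronic energy above the separated molecules at PBE0-D3(BJ)/def2-TZVP//B3LYP-D3(BJ)/def2-SVP in the gas phase that comes to 9.8 kcal/mol, and the step comes with a reaction energy in electronic energy between the separate, relaxed molecules of the two sides at PBE0-D3(BJ)/def2-TZVP//B3LYP-D3(BJ)/def2-SVP in the gas phase that comes to -49.3 kcal/mol. Against the geometry's own level, in electronic energy in the gas phase, the change from B3LYP-D3(BJ)/def2-SVP to PBE0-D3(BJ)/def2-TZVP//B3LYP-D3(BJ)/def2-SVP raises the barrier, counted from the separated molecules, by 2.0 kcal/mol.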